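`CNC(=O)c1c(-c2ccc(F)cc2)oc2ccc(-c3ccc[c:6]([C:5]([N:1]([CH3:2])[C:4](C)(C)C)=[O:3])c3)cc12` is case A, and we can walk it from the far end. A methyl amide sits on the furan ring of a benzofuran, with a fluorophenyl group on the neighbouring ring carbon. The benzene ring of the benzofuran carries a second benzene ring, and C6 of that ring holds the carbonyl carbon C5. C5 is bonded to O3 and to N1, and N1 holds the methyl carbon C2 and C4, the central carbon of a tertiary butyl group.

Next comes `COC1=C[C@]23C(=CC1=O)C[CH2:10][N:8]([C:9](C(F)(F)F)=[O:7])[C@H:11]2CCc1cc(OC)c(OC)c(OC)c13`, case B. Here N8 lies in a ring, bonded to C10 and C11, and C9 carries O7 and a trifluoromethyl group. The rest of the drawing is a fused ring system with a methoxy dienone and a trimethoxybenzene ring.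

Last is `C[C:14]1([C:13](=[O:12])[N:15]2[CH2:16][C@H](c3nc(-c4ccc(C(=O)Nc5nccs5)cc4F)c4c(N)nccn34)CC[CH2:17]2)COC1`, case C. C13 bears O12 and joins C14, a ring carbon of an oxetane that also holds a methyl group. N15 lies in a piperidine ring, bonded to C16 and C17, and a fused ring system with an amino group hangs from the carbon beside C16.

Each shows a turn around the carbon-nitrogen bond in a tertiary amide. Each turn runs from a first minimum over a saddle point to a second minimum. The source of both geometries and energies is OrbMol v2, a neural network potential. Your question was short: how do the barriers rank?

Begin with the geometry along each path. Before the turn C4 of case A stands on the side of O3, and after the turn C2 does, and at the saddle point C5-N1 of case A comes to 1.44 Å; it is 1.37 Å before the turn and 1.37 Å after the turn. The group joined through C6-C5 of case A turns as well, and a turn about N1-C4 of case A comes with the motion. C11 and C10 of case B trade places: C11 is on the side of O7 before the turn, C10 after the turn. Before the turn C9-N8 of case B is 1.35 Å, at the transition state 1.40 Å, after the turn 1.36 Å. Before the turn C17 of case C stands on the side of O12, and after the turn C16 does, and before the turn C13-N15 of case C is 1.36 Å, at the transition state 1.44 Å, after the turn 1.37 Å. A turn about C14-C13 of case C comes with the motion.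

OrbMol v2 mimics ωB97M-V in def2-TZVPD. Now we can read the energies along those paths. Barriers start from the starting form, as gas-phase electronic energy. The calculation shows a barrier of 9.0 kcal/mol for case A. One starting conformer of each molecule was followed. Counted from the start, the final form of case A is 3.7 kcal/mol higher. The next path holds a climb of 19.8 kcal/mol to the saddle point for case B, and the end of case B lies 1.8 kcal/mol above the start. The last path reaches a saddle point 14.1 kcal/mol above the start for case C, and the second minimum of case C sits 4.5 kcal/mol above the first.

The barriers rise in the order case A, case C, case B. That order is the answer to your question. These are different molecules, so a gap in barrier need not come from the axis alone. Case A carries an open chain on its nitrogen, while cases B and C hold theirs in a ring. Each molecule has a single located saddle point here, and more may exist.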